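What sits on or next to the reacting atoms in `F[C:4]([CH:3]=[CH2:2])=[CH2:6].FC[CH:1]=[O:9]>>FC[C@@H:1]1[CH2:6][C:4](F)=[CH:3][CH2:2][O:9]1`? A fluorine stands on C4, inside the four-carbon chain and off both of its ends. A fluoromethyl group stands on the carbonyl carbon C1. What must change can also be read from the drawing: C6-C1 and C2-O9 form, C4-C3 rises to a double bond, and C6-C4, C3-C2 and C1-O9 each drop to a single bond. A six-membered ring holding one oxygen closes.

The step drawn here, read from left to right, is a hetero-Diels-Alder reaction of a diene with a heterodienophile.

How hard should that be? The forecaster reasoned that a carbon-oxygen double bond would be a poorer partner for a diene than a comparable alkene. It reasoned that the fluoromethyl group would help somewhat by lowering the empty orbital of the aldehyde. The forecaster thought the fluorine on C4 would make the diene a weaker donor. It concluded that neither substituent should do much to ease the barrier. For the overall energy, the forecaster reasoned that two pi bonds would be traded for two sigma bonds. It thought the new carbon-oxygen single bond would be strong, but it judged the loss of the carbonyl pi bond costly. It concluded that the reaction should release energy.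

Before any number can be trusted, its terms have to be fixed: the level is ωB97M-V/def2-TZVP//B3LYP-D3(BJ)/def2-SVP in the gas phase, the energies are given in electronic energy and a barrier is counted from the separated molecules, unless something else is named. For this saddle point the calculation gives a barrier of 20.9 kcal/mol at ωB97M-V/def2-TZVP//B3LYP-D3(BJ)/def2-SVP in the gas phase, in electronic energy, above the separated molecules. The blind forecast of 27.0 kcal/mol for the barrier in electronic energy above the separated molecules at ωB97M-V/def2-TZVP//B3LYP-D3(BJ)/def2-SVP in the gas phase lies 6.1 kcal/mol over the calculated value.

Is that one figure the barrier, though? Vibrations at their zero point bring a barrier of 23.3 kcal/mol at ωB97M-V/def2-TZVP//B3LYP-D3(BJ)/def2-SVP in the gas phase, in electronic energy with zero-point energy, above the separated molecules. The next kind of energy has a barrier of 22.1 kcal/mol at ωB97M-V/def2-TZVP//B3LYP-D3(BJ)/def2-SVP in the gas phase, in enthalpy, above the separated molecules. A reader who asks for a free energy meets a barrier of 36.6 kcal/mol at ωB97M-V/def2-TZVP//B3LYP-D3(BJ)/def2-SVP in the gas phase, in free energy (harmonic, 1 atm), above the separated molecules. Treating the soft vibrations separately yields a barrier of 36.7 kcal/mol at ωB97M-V/def2-TZVP//B3LYP-D3(BJ)/def2-SVP in the gas phase, in free energy (low modes after Grimme, 1 atm), above the separated molecules.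

And what reference state is meant? The standard state of a free energy for dissolved molecules is a fixed concentration, the unit molar one, chosen by convention. That choice brings a barrier of 34.7 kcal/mol at ωB97M-V/def2-TZVP//B3LYP-D3(BJ)/def2-SVP in the gas phase, in free energy (harmonic, 1 M), above the separated molecules. With the soft vibrations treated separately, the figure becomes a barrier of 34.8 kcal/mol at ωB97M-V/def2-TZVP//B3LYP-D3(BJ)/def2-SVP in the gas phase, in free energy (low modes after Grimme, 1 M), above the separated molecules.

From where should the climb be counted? The two molecules can first form a complex, and that zero carries a barrier of 22.7 kcal/mol at ωB97M-V/def2-TZVP//B3LYP-D3(BJ)/def2-SVP in the gas phase, in electronic energy, above the complex of the two partners. Its free-energy counterpart is a barrier of 27.3 kcal/mol at ωB97M-V/def2-TZVP//B3LYP-D3(BJ)/def2-SVP in the gas phase, in free energy (harmonic, 1 atm), above the complex of the two partners. How far apart do the two zeros lie? Counted from the complex of the two partners the barrier in electronic energy at B3LYP-D3(BJ)/def2-SVP in the gas phase is 3.6 kcal/mol higher than counted from the separated molecules. One caution: in a basis of this size each partner borrows the other's basis functions once the two are close, which lowers the complex and the transition state by a few kcal/mol against the separated molecules (basis-set superposition).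

Where does the step lead? The path ends with a -26.2 kcal/mol reaction energy at ωB97M-V/def2-TZVP//B3LYP-D3(BJ)/def2-SVP in the gas phase, in electronic energy, between the minima at the two ends of the path. The geometry method gives a -25.0 kcal/mol reaction energy at B3LYP-D3(BJ)/def2-SVP in the gas phase, in electronic energy, between the minima at the two ends of the path. The two sides show a -29.5 kcal/mol reaction energy at ωB97M-V/def2-TZVP//B3LYP-D3(BJ)/def2-SVP in the gas phase, in electronic energy, between the separate, relaxed molecules of the two sides. The blind forecast of -19.0 kcal/mol for the reaction energy in electronic energy between the separate, relaxed molecules of the two sides at ωB97M-V/def2-TZVP//B3LYP-D3(BJ)/def2-SVP in the gas phase lies 10.5 kcal/mol over the calculated value.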